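What sits on the reacting atoms in `[CH:7]#[N+:6][CH2-:9].COC[C:8]1=[CH:5]CCC1>>COC[C@@:8]12CCC[C@@H:5]1[CH:7]=[N:6][CH2:9]2`? C8 carries the methoxymethyl group and stands in a five-membered ring, double-bonded to C5, which carries one hydrogen. C7 carries one hydrogen and is triply bonded to N6, the atom with the formal positive charge. C9 is a methylene end with the formal negative charge.

As drawn, from left to right, this step is a 1,3-dipolar cycloaddition of a nitrile ylide to an alkene.

Which bonds does the drawing commit to? C7-C5 forms, C9-C8 forms, C5-C8 drops to a single bond, and N6-C7 drops to a double bond. C8 ends with four carbon neighbours, and C5 ends with three carbons and one hydrogen. The product as drawn holds two fused five-membered rings.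

What could be said before any energy is known? The forecaster reasoned that the ylide would bend toward the saddle point at low cost. The forecaster judged that the methoxymethyl group and the ring methylene would press on the new bond at C8, and that this would put the barrier somewhat above that of a plain alkene. The forecaster expected a strongly exothermic step from trading a carbon-carbon pi bond and the weak ylide bonding for two carbon-carbon sigma bonds and a carbon-nitrogen double bond. The quaternary centre and the fused rings should erode that gain slightly.

How high is the climb, and in which kind of energy? Here the level is ωB97M-V/def2-TZVP//B3LYP-D3(BJ)/def2-SVP in the gas phase, energies are told in electronic energy and a barrier is measured from the separated molecules, save where something else is named. The calculation finds a barrier of 8.5 kcal/mol above the separated molecules, in electronic energy at ωB97M-V/def2-TZVP//B3LYP-D3(BJ)/def2-SVP in the gas phase. The blind forecast of 10.0 kcal/mol for the barrier in electronic energy above the separated molecules at ωB97M-V/def2-TZVP//B3LYP-D3(BJ)/def2-SVP in the gas phase was 1.5 kcal/mol too high, which counts as a hit.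

Is that figure tied to one method? Level after level on the same structures (the saddle point and the minima on both sides, from B3LYP-D3(BJ)/def2-SVP), the barrier in electronic energy above the separated molecules in the gas phase reads 5.4 kcal/mol at B3LYP-D3(BJ)/def2-SVP, 7.7 kcal/mol at B3LYP-D3(BJ)/def2-TZVP, 5.5 kcal/mol at M06-2X/6-31G(d), 8.9 kcal/mol at M06-2X/def2-TZVP and 8.5 kcal/mol at ωB97M-V/def2-TZVP.

What does each of these amount to, measured from the level that made the geometries? To begin with, set against B3LYP-D3(BJ)/def2-SVP, B3LYP-D3(BJ)/def2-TZVP//B3LYP-D3(BJ)/def2-SVP raises the barrier, counted from the separated molecules, by 2.3 kcal/mol; both barriers are in electronic energy in the gas phase. Next, set against B3LYP-D3(BJ)/def2-SVP, M06-2X/6-31G(d)//B3LYP-D3(BJ)/def2-SVP moves the barrier, counted from the separated molecules, by 0.1 kcal/mol: the two values count as about the same; both barriers are in electronic energy in the gas phase. Then, set against B3LYP-D3(BJ)/def2-SVP, M06-2X/def2-TZVP//B3LYP-D3(BJ)/def2-SVP raises the barrier, counted from the separated molecules, by 3.5 kcal/mol; both barriers are in electronic energy in the gas phase.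

Where does the step lead? The path has a -71.9 kcal/mol reaction energy between the minima at the two ends of the path, in electronic energy at ωB97M-V/def2-TZVP//B3LYP-D3(BJ)/def2-SVP in the gas phase. Its two ends also show a -64.9 kcal/mol reaction energy between the minima at the two ends of the path, in electronic energy at B3LYP-D3(BJ)/def2-SVP in the gas phase. The reaction has a -78.0 kcal/mol reaction energy between the separate, relaxed molecules of the two sides, in electronic energy at ωB97M-V/def2-TZVP//B3LYP-D3(BJ)/def2-SVP in the gas phase. The blind forecast of -56.0 kcal/mol for the reaction energy in electronic energy between the separate, relaxed molecules of the two sides at ωB97M-V/def2-TZVP//B3LYP-D3(BJ)/def2-SVP in the gas phase was 22.0 kcal/mol too high.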